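`COc1cccc[c:7]1[O:3][C:6](SC)=[S:4]>>COc1cccc[c:7]1[S:4][C:6](SC)=[O:3]`

`CS[C:6](=[S:4])[O:3][c:7]1ccccc1-c1cccc(Cl)c1>>CS[C:6]([S:4][c:7]1ccccc1-c1cccc(Cl)c1)=[O:3]`

The pair shown is made of two reactions of a single class: each time, from left to right as drawn, a 1,3 shift of an aryl group from oxygen to sulfur in O-aryl thiono compounds.

The methoxy member and the 3-chlorophenyl member share one reacting core: ring carbon C7, oxygen O3, carbon C6 and sulfur S4, with a methylthio group on C6. On the left-hand side of each reaction the aryl ring is held through oxygen, and C6 is a thiocarbonyl carbon. On the right-hand side the ring is held through sulfur, and C6 is a carbonyl carbon. Each product is an isomer of its reactant.

Bond by bond, for both members: C7-S4 forms and C7-O3 breaks. O3-C6 rises to a double bond. C6-S4 drops to a single bond.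

The one group that changes from member to member stands on the ring carbon next to C7. In the methoxy member that ring carbon carries a methoxy group, attached through its oxygen. In the 3-chlorophenyl member it carries a second aromatic ring, attached through a carbon-carbon bond, with chlorine at the meta position of that ring. On both sides of each reaction the group keeps this place: next to C7, an atom whose bonds change, and one ring bond away from it.

A difference of 1.0 kcal/mol or less is too close to call; above that, the lower reaction energy is the more negative or less positive one; the reaction energies compared come from the single level B3LYP-D3(BJ)/def2-SVP, for the gas phase; for both members the reaction energy is taken between the reactant and the product, each at its lowest located minimum, right-hand side less left-hand side; the four numbers rest on the structures optimised at B3LYP-D3(BJ)/def2-SVP, on which the harmonic frequencies are computed at the same level; zero-point correction means adding, for each molecule, the energy that its harmonic vibrations keep at absolute zero.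

In electronic energy the methoxy member shows a reaction energy of -14.3 kcal/mol, the 3-chlorophenyl member one of -12.0 kcal/mol; the difference comes to 2.3 kcal/mol, and the lower value belongs to the methoxy member.

In the zero-point-corrected energy, -14.8 kcal/mol is computed as the reaction energy of the methoxy member, -12.5 kcal/mol as that of the 3-chlorophenyl member; the methoxy member's reaction energy is the lower of the two, by 2.3 kcal/mol.

The difference, the 3-chlorophenyl member's reaction energy less the methoxy member's, is itself a reaction energy: that of a formal exchange, the 3-chlorophenyl member's reaction run forwards and the methoxy member's run backwards.

Between electronic energy and the zero-point-corrected energy the shifts in reaction energy are -0.5 kcal/mol for the methoxy member, -0.5 kcal/mol for the 3-chlorophenyl member: the difference stays at +2.3 kcal/mol, the same to the tenth.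

Within the class (160 counted pairs from 145 reactions), by size, reaction energies shift by 0.6 kcal/mol in the median and differences change by 0.1 kcal/mol; eight in ten differences change by no more than 0.1 kcal/mol; ranking is possible in electronic energy for 60 pairs: in the zero-point-corrected energy the ranking comes out the same in 57, opposite in none, too close to call in 3; this pair is one of the pairs counted for the class.

Looking ahead to the next pair of this class, take the difference as it stands in electronic energy and use that value in the zero-point-corrected energy: eight pairs out of ten stay within 0.1 kcal/mol; in 57 of the 60 ranked pairs the lower member stays the same; a difference changes by 0.1 kcal/mol in the median, a reaction energy on its own shifts by 0.6 kcal/mol: at least twice as much; the accuracy of the harmonic treatment is not what these counts test.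

In this pair the difference is the same to the tenth at both settings, within the rule's 0.1 kcal/mol; the methoxy member stays the lower member, in electronic energy and in the zero-point-corrected energy.

How often such an estimate holds was counted on some computed cases of the class; for further cases it may hold less often.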